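Groups on the reacting atoms, straight off the drawing of `C[N:8]=[N+:7]=[N-:3].C[C:6]#[C:9]c1cccnc1>>C[n:8]1[n:7][n:3][c:6](C)[c:9]1-c1cccnc1`: a methyl group on N8, a methyl group on C6, and on C9 a pyridine ring, attached through a carbon with one ring carbon between it and the ring nitrogen. The step drawn here, read from left to right, is a 1,3-dipolar cycloaddition of an azide to an alkyne. The azide is methyl azide, a chain of three nitrogens running N8, N7, N3, with the formal plus charge on the middle atom N7 and the formal minus charge on the end atom N3. The alkyne is internal, with its triple bond between C9 and C6. Each end of the nitrogen chain gains a bond to an alkyne carbon: N8-C9 forms and N3-C6 forms. At the saddle point the reacting atoms form a ring of five atoms. N8-N7 drops to a single bond, and C9-C6 stops being a triple bond. The product has a new five-membered triazole ring, in which methyl-bearing N8 is bonded to pyridine-bearing C9 and methyl-bearing C6 is bonded to N3. On geometries from B3LYP-D3(BJ)/def2-SVP throughout: electronic energies in the gas phase, with barriers from the separated molecules. At B3LYP-D3(BJ)/def2-SVP this step's barrier is 14.8 kcal/mol, at B3LYP-D3(BJ)/def2-TZVP 18.6 kcal/mol: a move by +3.8 kcal/mol. The 170 steps of its class computed alike show +3.7 kcal/mol in the median for that change, eight of ten between +3.0 kcal/mol and +4.8 kcal/mol: this step lies inside that span. In eight of ten or more of these steps the class's median, added to the barrier at B3LYP-D3(BJ)/def2-SVP, gave the barrier at B3LYP-D3(BJ)/def2-TZVP to within 1.1 kcal/mol: on a next step of the class computed alike allow for that much. If nothing is added, this step's barrier at B3LYP-D3(BJ)/def2-SVP is 3.8 kcal/mol off the one at B3LYP-D3(BJ)/def2-TZVP; the sum with the median, 18.5 kcal/mol, is 0.1 kcal/mol off, within the allowance. This step is itself among the 170 steps counted.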